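I start with the drawing: `N#CC[C:9]#[N+:2][S-:7].C/[N:6]=[CH:1]/CC(F)F>>C[N:6]1[S:7][N:2]=[C:9](CC#N)[C@H:1]1CC(F)F`. I take the left species. C9 carries a cyanomethyl group. C9 is triple-bonded to N2. N2 has the positive formal charge. S7 sits on N2 and has the negative formal charge. The cyano group of that substituent is drawn unchanged in the product. Now the other species. C1 is double-bonded to N6. C1 carries one hydrogen and a methylene group, and that methylene leads on to a carbon with two fluorines. N6 carries a methyl group. Those are the neighbours of the reacting atoms.

Next, what has to happen. Two bonds form: C9-C1 and S7-N6. C1-N6 drops to a single bond. So a ring closes through C1, C9, N2, S7 and N6. I check the product atom by atom. S7 ends up bonded to N2 and N6. N2 is double-bonded to C9 in the product. C9 keeps its cyanomethyl group. N6 keeps its methyl group. C1 is a stereocentre in the product as drawn. The formal charges on N2 and S7 are gone from the drawing.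

I name the step. As drawn, from left to right, this step is a 1,3-dipolar cycloaddition of a nitrile sulfide to an imine. This way round is computed here as a rival to the other one; whether partners of these two kinds take it in an experiment is not said here.

Now I fix my terms. For everything that comes, unless something else is named, an energy here is an electronic energy at B3LYP-D3(BJ)/def2-SVP in the gas phase, and a barrier is counted from the complex of the two partners. Also, by bond order is meant the Wiberg bond order in the IAO basis. Along the path the bonds change in one stage.

I have the structures and the terms. What is open is the path itself. Where does the transition state lie? The transition state comes at 38% of the stretch of the path in which the bonds change. How far have the bond changes come at that point? Judged by how far the bond changes have come at the transition state, 33% on average (under 40% early, over 60% late), the transition state is early; the per cent of the stretch says where it lies on the way, which is another measure. What do C9-C1 and S7-N6 look like at the transition state, and how high does it stand? 38% into the stretch of the path in which the bonds change, the electronic energy at B3LYP-D3(BJ)/def2-SVP in the gas phase stands at 19.3 kcal/mol above the complex of the two partners; C9-C1 is 2.12 Å long (bond order 0.35), S7-N6 is 2.61 Å long (0.28). What is the barrier? The calculation gives a 19.3 kcal/mol barrier in electronic energy above the complex of the two partners at B3LYP-D3(BJ)/def2-SVP in the gas phase. Right beside it stands a 22.3 kcal/mol barrier in electronic energy above the complex of the two partners at ωB97M-V/def2-TZVP//B3LYP-D3(BJ)/def2-SVP in the gas phase.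

I move on along the path. I watch C9 with C1 and S7 with N6 once more. 99% into the stretch of the path in which the bonds change, the electronic energy at B3LYP-D3(BJ)/def2-SVP in the gas phase stands at 14.3 kcal/mol below the complex of the two partners; C9-C1 is 1.54 Å long (bond order 0.96), S7-N6 is 2.00 Å long (0.84). The point at 99% of that stretch is not the path's end: its energy stands 7.6 kcal/mol above the minimum at the product end of the path. The step comes out with a reaction energy of -21.9 kcal/mol in electronic energy between the minima at the two ends of the path at B3LYP-D3(BJ)/def2-SVP in the gas phase. B3LYP-D3(BJ)/def2-SVP puts this step's reaction energy too high: on the same geometries ωB97M-V/def2-TZVP gives -33.4 kcal/mol.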